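Start with what hangs on the reacting atoms in `CC(=O)/[CH:4]=[CH:3]/[CH:8]=[CH2:1].C[N:2]=[O:7]>>CC(=O)[C@@H:4]1[CH:3]=[CH:8][CH2:1][O:7][N:2]1C`: C4 carries an acetyl group and one hydrogen, C3 and C8 carry one hydrogen each, C1 carries two hydrogens, N2 carries a methyl group, and O7 is bound to N2 alone. The step drawn here, read from left to right, is a hetero-Diels-Alder reaction of a diene with a heterodienophile.

The diene is `[CH2:1]=[CH:8]/[CH:3]=[CH:4]/C(C)=O`, and its chain runs C1, C8, C3, C4, with a methylene end at C1 and the ketone carbonyl of the acetyl group joined directly to C4. Its two double bonds are C8-C1 and C4-C3, the latter drawn trans, and C3-C8 is the single bond between them. The heterodienophile is `C[N:2]=[O:7]`, nitrosomethane, with its reacting double bond between N2 and O7.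

Two bonds form: C4-N2 joins the acetyl-bearing end of the diene to nitrogen, and C1-O7 joins the methylene end to oxygen. Four further bonds change in the same step: C4-C3 drops to a single bond, C8-C1 drops to a single bond, N2-O7 drops to a single bond, and C3-C8 rises to a double bond. The bonds inside the acetyl group and the bond from N2 to its methyl group stay as drawn.

The product `CC(=O)[C@@H:4]1[CH:3]=[CH:8][CH2:1][O:7][N:2]1C` has a new six-membered ring of four carbons, one nitrogen and one oxygen. Its acetyl group now stands on a stereocentre at C4, next to the ring nitrogen with its methyl group.

At the saddle point the reacting atoms form a ring of six atoms, the arrangement is endo, and the diene is s-cis.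

On geometries from B3LYP-D3(BJ)/def2-SVP throughout: electronic energies in the gas phase, with barriers from the separated molecules. The barrier of this step: 4.3 kcal/mol at B3LYP-D3(BJ)/def2-SVP; 9.1 kcal/mol at B3LYP-D3(BJ)/def2-TZVP; the move, +4.8 kcal/mol. Among the 638 steps of its class computed alike the median move is +3.9 kcal/mol; between +3.0 kcal/mol and +4.9 kcal/mol lie eight of ten: this step lies inside that span. In eight of ten or more of these steps the class's median, added to the barrier at B3LYP-D3(BJ)/def2-SVP, gave the barrier at B3LYP-D3(BJ)/def2-TZVP to within 1.0 kcal/mol: on a next step of the class computed alike allow for that much. On this step itself 4.3 kcal/mol with the median added gives 8.2 kcal/mol, 0.9 kcal/mol from the 9.1 kcal/mol at B3LYP-D3(BJ)/def2-TZVP: within that allowance.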